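What could the forecaster see, and what not? It had the drawn reactant `C[C:8](O)([CH:6]=O)[C:2](C)(C)[OH:9]`, the two products `C[C:8](O)=[C:2](C)C` and `O=[CH:6][OH:9]`, and the list of bonds that change. No computed length, bond order, charge or energy was before it.

What do the drawings themselves say? In the reactant O9 is the oxygen of a hydroxyl group on C2, and C2 also carries two methyl groups and is bonded to C8. C8 carries a methyl group, a hydroxyl group of its own and the formyl carbon C6. In the products O9 is bonded to C6. C6-O9 forms, C8-C6 breaks and C2-O9 breaks. C8-C2 rises to a double bond. The reacting atoms C2, C8, C6 and O9 make up a ring of four atoms at the transition state.

How did the forecaster come to its barrier? The forecaster reasoned that a four-membered ring of reacting atoms gives poor orbital overlap, so that the barrier should be high. It expected three features to take something off that height. The forecaster thought that C2 could carry positive charge as its hydroxyl group departs. It reasoned that the hydroxyl group on C8 would stabilise the developing double bond. The forecaster judged that C6 would accept a lone pair of O9 readily.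

What lengths did it expect? The forecaster pictured C2-O9 as largely broken at the transition state, with O9 leaning towards C6. It expected the C6-O9 contact to be fairly advanced, because it thought that the small ring would keep O9 close to C6 and that attack on a carbonyl carbon should be easy.

Where did it put the transition state? The forecaster reasoned that strongly stretched breaking bonds and a small energy difference between the two sides should make it central.

The energies are electronic energies at B3LYP-D3/TZVP in the gas phase, each side as the set optimised it, each molecule on its own: the energies and the saddle point come from the RGD1 data set, which assigned the saddle point to this reaction with a trained classifier and reports no path followed from it at a DFT level. Ours are the bond orders (Wiberg, IAO basis) and the IAO charges, at B3LYP-D3(BJ)/def2-SVP on the set's geometries.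

How long is the new bond at the saddle point? The optimised structure has a C6-O9 distance of 1.61 Å at the transition state. The forecast of 1.70 Å for C6-O9 came out 0.09 Å too long, which counts as a hit.

And the carbon-oxygen bond that breaks? The same structure shows a C2-O9 distance of 2.07 Å. For this bond, the forecast of 2.10 Å for C2-O9 came out 0.03 Å too long, which counts as a hit.

What of the carbon-carbon bond that breaks? The calculation finds a C8-C6 distance of 1.69 Å, with a C8-C6 bond order of 0.70. Set beside the other breaking bond, the bond order of C8-C6 at the transition state, 0.70, is larger than that of C2-O9, 0.28.

How far has each bond come? In shares of the change in bond order, C6-O9 has made 59% of its change in bond order at the transition state, and C2-O9 has made 71% of its change in bond order. By the same measure, C8-C6 has made 26% of its change in bond order. The bond between C8 and C2 has a C8-C2 bond order of 1.11.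

Where does that leave the transition state? On average the three forming and breaking bonds stand at 52% of their change in bond order, with a synchronicity of 0.75 at the transition state. On its position, the blind forecast that the transition state would be central holds: this is a central transition state.

How do the two sides compare in energy? The step comes with an 8.5 kcal/mol reaction energy. For the way back there is a reverse barrier of 40.6 kcal/mol above the separate products.

How high is the forward climb? The saddle point stands for a barrier above the reactant that comes to 49.1 kcal/mol. The blind forecast of 68.0 kcal/mol for the barrier came out 18.9 kcal/mol too high.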